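We start with what the board shows: `Clc1ccc([C@@H:5]2[CH:4]=[CH:3][CH2:8][N:2]=[N:9]2)cc1` and `C[C@H:5]1[CH:4]=[CH:3][CH2:8][N:2]=[N:9]1`. Each is a six-membered ring with two adjacent nitrogens joined by a double bond. The ring carbon C5 bears a 4-chlorophenyl group in one drawing and a methyl group in the other, and this is the one change between them. C5 is a reacting atom, and C5-N9 breaks. On the other side of the nitrogens, C8-N2 breaks at a methylene end, and dinitrogen leaves. C5-C4 rises to a double bond, C3-C8 rises to a double bond, N2-N9 rises to a triple bond, and C4-C3 drops to a single bond. We write the aryl case out in full: `Clc1ccc([C@@H:5]2[CH:4]=[CH:3][CH2:8][N:2]=[N:9]2)cc1>>Clc1ccc(/[CH:5]=[CH:4]/[CH:3]=[CH2:8])cc1.[N:2]#[N:9]`.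

From the structures one would expect the aryl ring to conjugate with C5-C4 as it gains double-bond character. The forecaster reasoned that this conjugation would stabilise a partly diene-like transition state, and it argued that methyl would offer no such conjugation. It reasoned that an early transition state would hold down the gap between the two barriers. The forecaster concluded that the 4-chlorophenyl member would have the lower barrier.

What follows is electronic energy at ωB97M-V/def2-TZVP on geometries from B3LYP-D3(BJ)/def2-SVP in the gas phase wherever nothing else is named, with each barrier counted from the reactant at its lowest located minimum. The blind forecast that the 4-chlorophenyl member would have the lower barrier holds: the barrier in electronic energy above the reactant at its lowest located minimum at ωB97M-V/def2-TZVP//B3LYP-D3(BJ)/def2-SVP in the gas phase for the 4-chlorophenyl member, 9.3 kcal/mol, is lower than that for the methyl member, 11.8 kcal/mol. As to the size of the effect, the blind forecast of 2.5 kcal/mol for the gap by which the 4-chlorophenyl member would lie below the other, both barriers taken in electronic energy above the reactant at its lowest located minimum at ωB97M-V/def2-TZVP//B3LYP-D3(BJ)/def2-SVP in the gas phase, came out exactly right, which counts as a hit. Going from the methyl group to the 4-chlorophenyl group on C5, we find that the barrier in electronic energy above the reactant at its lowest located minimum at ωB97M-V/def2-TZVP//B3LYP-D3(BJ)/def2-SVP in the gas phase of the 4-chlorophenyl member lies 2.5 kcal/mol below that of the methyl member.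

Now we go to the transition states. For what comes next, the bond orders are of Wiberg's kind, in the IAO basis, at B3LYP-D3(BJ)/def2-SVP. We begin at the carbon that carries the group, with C5-N9. C5-N9 at the transition state of the methyl member, 1.85 Å, is shorter than that bond at the transition state of the 4-chlorophenyl member, 1.91 Å. As for how far that bond has come, the share of its change in bond order that C5-N9 has made at the transition state of the methyl member, 39%, and that at the transition state of the 4-chlorophenyl member, 42%, are about the same.

Now we cross the ring to C8, which bears only hydrogens. The bond there is C8-N2, and the calculation finds that C8-N2 at the transition state of the methyl member, 1.80 Å, is longer than that bond at the transition state of the 4-chlorophenyl member, 1.68 Å. In bond order, the share of its change in bond order that C8-N2 has made at the transition state of the 4-chlorophenyl member, 25%, is smaller than that at the transition state of the methyl member, 36%.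

Next we take each structure by itself and set its two breaking bonds side by side. With the methyl group on C5, C5-N9 at the transition state of the methyl member, 1.85 Å, is longer than C8-N2, 1.80 Å, and C5-N9 and C8-N2 are about equally far along at the transition state of the methyl member. With the aryl ring on C5, C5-N9 at the transition state of the 4-chlorophenyl member, 1.91 Å, is longer than C8-N2, 1.68 Å. From the computed bond orders, C5-N9 stands at 42% of its change in bond order at the transition state of the 4-chlorophenyl member, and C8-N2 stands at 25% of its change in bond order.

Where does each step end, once dinitrogen has left and the diene stands free? The reaction energy in electronic energy between the separate, relaxed molecules of the two sides at ωB97M-V/def2-TZVP//B3LYP-D3(BJ)/def2-SVP in the gas phase for the methyl member, -37.0 kcal/mol, is higher than that for the 4-chlorophenyl member, -40.9 kcal/mol.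

Does the C8-N2 distance at the transition state go along with the barrier in this pair?

In this pair the lower barrier in electronic energy above the reactant at its lowest located minimum at ωB97M-V/def2-TZVP//B3LYP-D3(BJ)/def2-SVP in the gas phase goes with the shorter C8-N2 distance at the transition state.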